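`C[C:8](C)([NH2:5])[CH:9](O)C[CH:4]=[CH2:2]`

The ring of six atoms in which the bonds change runs through H5, N5, C8, C9, C4 and C2, and it belongs to the reaction `C[C:8](C)([NH2:5])[CH:9](O)C[CH:4]=[CH2:2]>>C[C:8](C)=[NH:5].O[CH:9]1C[CH:4]1[CH3:2]`. The reactant, `[CH2:2]=[CH:4]C[CH:9](O)[C:8](C)(C)[NH2:5]`, is a single open chain. C8 carries two methyl groups and the amino nitrogen N5, of which H5 is one hydrogen. C9, next to C8, carries a hydroxyl group, and one methylene group links C9 to C4. C4 and C2 share the terminal double bond, with C2 as the methylene end. Two links of the ring are absent from the drawn reactant: H5 to C2 and C9 to C4.

On the product side stand `C[C:8](C)=[NH:5]`, which holds C8 and N5, and `[CH3:2][CH:4]1C[CH:9]1O`, which holds C9, C4, C2 and H5. The second product carries a three-membered ring, a hydroxyl group and a methyl group. Two bonds form, C2-H5 and C9-C4. Two bonds break, H5-N5 and C9-C8. C8-N5 rises to a double bond, and C4-C2 drops to a single bond.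

From the structures alone, three questions stay open. How high does the energy climb on the way? Where along the path does the transition state lie? Do the bonds change together or one after the other, and how far has each come at the transition state?

To follow the path, two conventions come in. The level is B3LYP-D3(BJ)/def2-SVP in the gas phase and the energies are given in electronic energy, unless something else is named; a barrier is counted from the minimum at the reactant end of the path. For the bonds, charges are IAO charges and bond orders are Wiberg bond orders in the IAO basis. The ring has four bonds to watch, the two that form and the two that break, each with its length and its bond order. In the calculation, at 1% of the stretch of the path in which the bonds change the electronic energy at B3LYP-D3(BJ)/def2-SVP in the gas phase is 38.2 kcal/mol above the minimum at the reactant end of the path, with C2-H5 at 1.89 Å (bond order 0.05), C9-C4 at 2.30 Å (0.03), H5-N5 at 1.03 Å (0.86), C9-C8 at 1.85 Å (0.87).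

Next comes the saddle point, and with it the question of its place on the path. The transition state lies at 44% of the stretch of the path in which the bonds change, and judged by how far the bond changes have come, the transition state is central. Its height is the next thing to look at. The transition state carries an 82.5 kcal/mol barrier in electronic energy above the minimum at the reactant end of the path at B3LYP-D3(BJ)/def2-SVP in the gas phase. Alongside that barrier comes a 91.4 kcal/mol barrier in electronic energy above the minimum at the reactant end of the path at ωB97M-V/def2-TZVP//B3LYP-D3(BJ)/def2-SVP in the gas phase.

Then there is the matter of sequence. The path runs in one stage. For the two bonds that form, C2-H5 reaches half of its change at 42% of the stretch of the path in which the bonds change, and C9-C4 reaches half of its change at 53% of that stretch. For the two bonds that break, H5-N5 reaches half of its change at 41% of that stretch, and C9-C8 reaches half of its change at 45% of that stretch. At the transition state itself, the comparison runs over three pairs of bonds. At the transition state, C9-C4 is less advanced than C2-H5. H5-N5 is further along than C9-C4 at the transition state, and H5-N5 and C2-H5 are about equally far along at the transition state.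

The other edge of the stretch is the place to look at next, with the same four bonds in view. On the computed path, at 99% of the stretch of the path in which the bonds change the electronic energy at B3LYP-D3(BJ)/def2-SVP in the gas phase is 40.3 kcal/mol above the minimum at the reactant end of the path, with C2-H5 at 1.09 Å (bond order 0.93), C9-C4 at 1.68 Å (0.85), H5-N5 at 2.07 Å (0.02), C9-C8 at 2.50 Å (0.05). At 99% of that stretch the path is not yet at its end: the energy there lies 28.7 kcal/mol above the minimum at the product end of the path. The calculation gives a reaction energy in electronic energy between the minima at the two ends of the path at B3LYP-D3(BJ)/def2-SVP in the gas phase that comes to 11.6 kcal/mol.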